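Three species stand on each side of the drawn reaction: `O[C@@H]1[C@H]([C@H]([C@H](O)[C@H]2C[C@](C)([C@@](C)(C[C@H]12)O)[OH:6])O)O.n1(C)c[n+:1](cc1)[C:8](C)=O.C(C([O-:2])=O)(C)C>>[C@H]1([C@@H](O)[C@H]2C[C@]([C@]([O:6][C:8](=O)C)(C[C@@H]2[C@@H](O)[C@@H]1O)C)(O)C)O.[OH:2]C(C(C)C)=O.Cn1c[n:1]cc1`. The change drawn is an acyl transfer from an acyl imidazolium ion to an alcohol, with a carboxylate taking the proton. The substrate is a carbocycle of two fused six-membered rings and carries six hydroxyl groups. The reacting hydroxyl group is O6 with its hydrogen H6. The ring carbon that holds O6 also bears a methyl group, and the neighbouring ring carbon bears a methyl group and a hydroxyl group of its own. The acetyl methylimidazolium has its positive charge in a five-membered ring, and the acetyl carbon C8 is bonded to the ring nitrogen N1. The isobutyrate has its negative charge on the carboxylate group, and O2 is one of the two oxygens there. O6-C8 and H6-O2 form. C8-N1 and O6-H6 break. In the products O6 is the ester oxygen of the acetylated substrate, the former H6 sits on O2 of a neutral acid, and N1 belongs to a neutral methylimidazole.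

The forecaster was shown the structures, the changing bonds, the method and the questions, but no number. The forecaster reasoned that the acyl imidazolium was a very strong acylating agent with a good neutral leaving group, and that no separated charge had to be created. This was expected to keep the barrier down. Against that, the forecaster judged the approach of the tertiary oxygen O6 to C8 to be difficult. It reasoned that the isobutyrate would have to give up a favourable arrangement in order to bridge the proton. On the proton itself, the forecaster reasoned that an alkoxide would be a stronger base than a carboxylate, so the proton should move only as O6 bonded to C8. It expected the proton to be roughly shared between the two oxygens at the transition state. C8 should draw electron density from O6, so the proton should sit slightly past the midpoint on the side of O2.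

Both energies and geometries were obtained with OrbMol v2 (a neural network potential). The potential aims to copy ωB97M-V with def2-TZVPD. A small network taught on like steps at the potential's target DFT level adjusted the electronic energies and left the geometries unchanged. Gas-phase electronic energy is meant, measured from the minimum at the start of the path; at the start of the path the molecules lie together as a single complex.

The computation finds an activation barrier of 11.5 kcal/mol. The blind guess of 16.0 kcal/mol for the barrier proved 4.5 kcal/mol too high. The step as a whole comes with an energy change of -20.4 kcal/mol, from the first minimum to the last, with the products still together as one complex. The start is one located arrangement of the partners, in one conformer, which need not be the lowest.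

Next come the geometries. At the acyl carbon, the optimised structures show C8-N1 of length 1.45 Å at the path's reactant end and C8-N1 at 1.52 Å in the transition structure. The bond to the alcohol oxygen appears with O6-C8 measuring 1.99 Å at the transition state and O6-C8 at 1.33 Å at the path's end. Wiberg bond orders stem from GFN2-xTB. The two bonds at C8 carry a bond order of 0.34 for O6-C8 at the saddle and a bond order of 0.81 for C8-N1. The two bonds to the proton carry a bond order of 0.20 for O6-H6 and a bond order of 0.62 for H6-O2. On the alcohol side of the proton, the computed distances are O6-H6 at 1.00 Å at the reactant end and O6-H6 at 1.42 Å at the saddle point. The guess of 1.24 Å for O6-H6 proved 0.18 Å too short. On the carboxylate side, the geometries have H6-O2 of length 0.99 Å in the path's last minimum and H6-O2 at 1.08 Å at the saddle. The guess of 1.18 Å for H6-O2 proved 0.10 Å too long. Zero-point energy is missing from the electronic energies, while a hydrogen moves in this step. A hydrogen bond that is not drawn joins the former H6 to a carbonyl oxygen at the end. At the end of this path the imidazole has left the carbon; a shallow tetrahedral adduct on the way is not ruled out at the reference level.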